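`C[c:1]1[n:7][n:6][cH:3][n:10][n:11]1.COC(=O)[C:5](SC)=[CH2:8]`

C1-C5 and C3-C8 are the two new bonds that have to be made in `C[c:1]1[n:7][n:6][cH:3][n:10][n:11]1.COC(=O)[C:5](SC)=[CH2:8]>>COC(=O)[C@@:5]1(SC)[C@:1]2(C)[N:7]=[N:6][C@@H:3]([N:10]=[N:11]2)[CH2:8]1`. The step drawn here, read from left to right, is a Diels-Alder reaction of an azine with an alkene.

What is each molecule on the left? The azine is a six-membered ring of two carbons and four nitrogens, linked in the sequence C1, N7, N6, C3, N10, N11 and back to C1. A methyl group stands on C1 and a hydrogen on C3. The alkene carries its double bond between C5 and C8. C5 bears a methyl ester group and a methylthio group, and C8 is a methylene end.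

What is gone on the product side? No atom leaves either molecule, and no bond is broken outright. C5-C8 drops to a single bond. C1-N7 drops to a single bond, as do C1-N11, N6-C3 and N10-C3. N7-N6 rises to a double bond, and N11-N10 rises to a double bond.

What is the single molecule on the right? It is a bicycle with C1 and C3 as its bridgeheads. Three bridges of two atoms each link them: N7 and N6, N11 and N10, and C5 and C8. Any two of these bridges make up a six-membered ring.

What sits at the reacting atoms in the product? C1 has the methyl group, N7, N11 and C5 as its neighbours. C3 has its hydrogen, N6, N10 and C8. C5 has the ester group, the methylthio group, C1 and C8. C8 is a methylene bridge between C3 and C5. C1, C3 and C5 are all drawn as stereocentres.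

Each reaction energy is taken between the separate, relaxed molecules of the two sides; the comparison is of electronic energies in the gas phase; both levels are run on one set of geometries, from B3LYP-D3(BJ)/def2-SVP.

This step's reaction energy reads -16.1 kcal/mol at B3LYP-D3(BJ)/def2-SVP and -18.9 kcal/mol at ωB97M-V/def2-TZVP; that is a shift of -2.8 kcal/mol.

In this class, with 586 steps counted, the shift has a median of -3.8 kcal/mol, eight of ten from -5.1 kcal/mol to -2.7 kcal/mol; this step is among those counted and lies inside that span.

Given a further step of the class, the estimate of the reaction energy at ωB97M-V/def2-TZVP is the value at B3LYP-D3(BJ)/def2-SVP less 3.8 kcal/mol; 1.3 kcal/mol is the margin, as far as that span reaches from the median; the margin tells how well the one level can stand in for the other in this class, not how accurate either is.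

Applied to this step, the rule turns -16.1 kcal/mol into -19.9 kcal/mol (less 3.8 kcal/mol), against -18.9 kcal/mol at ωB97M-V/def2-TZVP, 1.0 kcal/mol away, inside the margin.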